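Which bonds have to be made and broken to get from the left side to the right side of `CO[C:6]([N-:9][N+:2]#[C:7]C)=[O:5]>>CO[c:6]1[n:9][n:2][c:7](C)[o:5]1`?

The step drawn here, read from left to right, is a ring closure of an N-acyl nitrile imine to a 1,3,4-oxadiazole.

Start with C7-O5: that is the one bond to be made. Nothing in the drawing is broken outright, and three further bonds change their order: N9-C6, C7-N2 and C6-O5.

To see where these atoms stand, read the molecule on the left. The five labelled atoms form one open chain, running O5, C6, N9, N2, C7. O5 is a carbonyl oxygen, joined by a double bond to C6, and it has no other neighbour. C6 also carries the methoxy group, and its remaining bond goes to N9. N9 bears the formal negative charge and has two neighbours, C6 and N2. N2 bears the formal positive charge and is joined to C7 by a triple bond. C7 carries the methyl group. The two formal charges stand on neighbouring nitrogens, and the molecule as a whole is neutral.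

Now read the changes off the two drawings. O5 and C7 are the two ends of the chain, and C7-O5 forms between them, so a ring closes. The triple bond C7-N2 becomes a double bond. C6-O5 drops to a single bond. N9-C6 rises to a double bond. N9 and N2 are joined by a single bond on both sides of the arrow.

What is new on the right is a neutral ring of five atoms in which O5 stands between C6 and C7, with the methoxy group on C6, the methyl group on C7, and no formal charge on either nitrogen.

B3LYP-D3(BJ)/def2-SVP for energies, geometries and harmonic frequencies alike, an ideal gas at 298.15 K and 1 atm; in this class one molecule passes through the saddle point, and barriers count from the reactant at its lowest located minimum.

A Gibbs free energy of activation adds to the electronic barrier the changes in zero-point energy, thermal enthalpy and, times minus the temperature, entropy.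

This reaction's barrier: 11.8 kcal/mol in electronic energy, 12.7 kcal/mol in free energy; the correction is +0.9 kcal/mol.

One molecule keeps its translation and nearly all its rotation: the entropy term alone comes to +2.0 kcal/mol.

In the 97 reactions counted for this class the median correction is +0.8 kcal/mol, four in five from +0.4 kcal/mol to +1.4 kcal/mol; here it lies inside that range.

Among these reactions a correction of +0.8 kcal/mol brought the electronic barrier to the one in free energy, within a margin of 0.6 kcal/mol, in at least four cases in five.

For this reaction the sum is 12.6 kcal/mol, the computed barrier 12.7 kcal/mol: a gap of 0.1 kcal/mol, inside the margin.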